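Read the groups off the ring in `CC(C)(C)[C:3]1=[CH:5][C@H:1](C)[S:9](=O)(=O)[CH2:7]1>>CC(C)(C)[C:3](/[CH:5]=[CH:1]\C)=[CH2:7].O=[S:9]=O`. The ring has five atoms: S9, C1, C5, C3 and C7. S9 carries two oxygens, which makes the reactant a cyclic sulfone, and it is bonded to both C1 and C7. C1 is a stereocentre with a methyl group and one hydrogen on it. C7 is a plain methylene with two hydrogens. The two carbons on sulfur therefore differ: one carries a methyl group, the other carries none. C3 bears the tert-butyl group and is double-bonded to C5, which carries one hydrogen. That tert-butyl group sits on the alkene carbon next to C7, and C5 stands between C3 and C1.

Comparing the two sides shows what has to happen. C1-S9 breaks and C7-S9 breaks, and S9 leaves with its two oxygens as sulfur dioxide, `O=S=O`. Nothing else enters the reaction: one molecule goes in and two come out. The four carbons left behind form the chain C7, C3, C5, C1 of the diene `[CH2:7]=[C:3](/[CH:5]=[CH:1]\C)C(C)(C)C`. C1-C5 rises to a double bond, C3-C7 rises to a double bond, and C5-C3 drops to a single bond.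

For anyone making dienes this way, the next thing to read is where the groups end up. C7 becomes a terminal methylene, and the tert-butyl group stays on C3. The stereocentre at C1 is gone, and the double bond at C1-C5 is drawn with the methyl group and C3 on one side.

What does it cost to pull S9 out of this ring? Each number in a solvent rests on single points at the gas-phase geometries, in electronic energy at B3LYP-D3(BJ)/def2-SVP, and is set against the gas phase; the barrier is counted from the minimum at the reactant end of the path; up to 0.5 kcal/mol counts as about the same. For the loss of sulfur dioxide from this ring, the calculation finds a barrier of 24.2 kcal/mol in the gas phase. In acetonitrile the conductor-like model raises the barrier by 1.5 kcal/mol and SMD raises it by 1.4 kcal/mol. In toluene the conductor-like model raises the barrier by 0.9 kcal/mol and SMD raises it by 0.8 kcal/mol. Acetonitrile leaves the barrier 0.6 kcal/mol above where toluene leaves it, both in the conductor-like model. By charge is meant the IAO charge. The labelled atoms are S9, C1, C5, C3 and C7, all of the ring as drawn, where C1-S9 and C7-S9 break, C1-C5 and C3-C7 rise to double bonds, and C5-C3 drops to a single bond. Signs aside, the labelled atoms bear 0.67 e less charge at the transition state than at the reactant end of the path. In every 100 steps computed alike whose labelled atoms bear over 0.10 e less charge, signs aside, at the transition state, acetonitrile in the conductor-like model lowers the barrier in 31, raises it in 33 and leaves it about the same in 36: this step belongs to the 33 with the higher barrier; in SMD acetonitrile raises this step's barrier. B3LYP-D3(BJ)/def2-SVP puts this step's gas-phase barrier too low: on the same geometries ωB97M-V/def2-TZVP gives 39.9 kcal/mol.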